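`CO/[C:5]([C:2](C(F)(F)F)=[O:9])=[C:4](\C)[O:3][C:1](C)=O`

Which bond has to be made and which has to be broken, O9-C1 or O3-C1, as you read across `CO/[C:5]([C:2](C(F)(F)F)=[O:9])=[C:4](\C)[O:3][C:1](C)=O>>CO/[C:5](=[C:2](\C(F)(F)F)[O:9][C:1](C)=O)[C:4](C)=[O:3]`? The step drawn here, read from left to right, is a 1,5-shift of an acyl group between the two oxygens of an enol ester of a 1,3-dicarbonyl compound.

What do you have on the left? You have one open-chain molecule built around the double bond C5-C4. C5 carries a methoxy group and is joined to C2, a ketone carbon with a trifluoromethyl group and a double bond to O9. C4 carries a methyl group and O3. O3 links C4 to C1, and C1 is the carbonyl carbon of an acetyl group: it bears a methyl group and its own doubly bonded oxygen, which has no label because none of its bonds change. Walk the chain from O3 through C4, C5 and C2, and you arrive at O9, the other oxygen.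

What happens along that chain? O9-C1 is the new bond, and O3-C1 is the one that breaks. The acetyl group keeps its methyl group and its carbonyl oxygen. The atoms between the two oxygens change their bonds in the same step: C2-C5 rises to a double bond, C4-O3 rises to a double bond, O9-C2 drops to a single bond, and C5-C4 drops to a single bond.

And what is new in the product? C2 now bears the trifluoromethyl group and O9, with the acetyl group on O9, and C4 is a ketone carbon with its methyl group and a double bond to O3.

B3LYP-D3(BJ)/def2-SVP, gas phase, for energies, geometries and harmonic frequencies alike; in this class one molecule passes through the saddle point, and both barriers count from the reactant at its lowest located minimum. The energy that vibrations keep at absolute zero, the zero-point energy, differs between starting point and saddle point: that difference is added. A correction of -0.6 kcal/mol leads from 14.8 kcal/mol in electronic energy to 14.2 kcal/mol with zero-point energy. 213 reactions of the class are counted: their median correction is -0.5 kcal/mol, and four of five run from -0.9 kcal/mol to -0.3 kcal/mol. Among these reactions a correction of -0.5 kcal/mol brought the electronic barrier to the one with zero-point energy, within a margin of 0.4 kcal/mol, in at least four cases in five. For this reaction the median correction gives 14.3 kcal/mol, the computed barrier 14.2 kcal/mol: a gap of 0.1 kcal/mol, inside the margin.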